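Study notes, one step, drawn as `C[C:8]([O:3][C:2](N1[C@@H](N[C@@H](c2c(nn(c2)-c2ccccc2)-c2ccc(cc2)[N+](=O)[O-])C(C(OCC)=O)=C1C)SC)=[O:9])([CH3:7])C>>[C:2](N1[C@H](SC)N[C@@H](c2cn(nc2-c2ccc([N+]([O-])=O)cc2)-c2ccccc2)C(C(OCC)=O)=C1C)(=[O:3])[OH:9].[CH2:7]=[C:8](C)C`

Read the drawing properly. C2 is the carbonyl carbon of the carbamate on the ring nitrogen, and it carries two oxygens: O9, double-bonded, and O3, single-bonded. O3 links C2 to C8, the quaternary carbon of the tert-butyl group. C8 bears C7 and two further methyl groups, and H7 is one of the hydrogens on C7. So in the reactant the chain from O9 to H7 runs through C2, O3, C8 and C7. The ring around the carbamate nitrogen has six members. The ester group, the pyrazole with its phenyl group and the nitrophenyl group carry no bond that changes in the drawn step.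

In kind, the step is a loss of isobutene from a tert-butyl carbamate.

Bookkeeping: O9-H7 forms, while O3-C8 and C7-H7 break. Going by the drawn structures, C2-O9 turns into a single bond, C2-O3 becomes a double bond and C8-C7 turns into a double bond. In the products, O9 bears the former H7 in the acid group on the ring nitrogen, and C8 and C7 are the double-bonded carbons of isobutene.

Open questions. How long are O9-H7, O3-C8 and C7-H7 in the transition structure? What bond orders go with those lengths? How high does the barrier lie, and how do the two sides compare in energy?

Lengths for reference: the optimised reactant has O3-C8 of length 1.47 Å in the path's first minimum and a C7-H7 distance of 1.09 Å in the path's first minimum. The product side has O9-H7 of length 0.98 Å at the end of the path. The saddle point shows lengths of 1.43 Å for O9-H7 and 2.25 Å for O3-C8 and 1.24 Å for C7-H7 in the transition structure.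

Now the bonds themselves. Here, Wiberg bond orders come from GFN2-xTB. The three bonds on the drawn list of forming and breaking bonds come out with an O9-H7 bond order of 0.26 in the transition state, an O3-C8 bond order of 0.16 and a C7-H7 bond order of 0.56. The two carbon-oxygen bonds at C2 carry a C2-O9 bond order of 1.37 and a C2-O3 bond order of 1.50. On the isobutene side sits a C8-C7 bond order of 1.36.

Energies next. For these notes, gas-phase electronic energy is meant, measured from the starting minimum. The source of both geometries and energies is OrbMol v2 (a neural network potential). The potential mimics ωB97M-V with def2-TZVPD. A small network trained on similar steps at the potential's target DFT level corrected the electronic energies. How high is the step? The calculation yields a barrier that comes to 39.7 kcal/mol. And the balance between the two sides? The step comes out with an 11.6 kcal/mol reaction energy from the first minimum to the last, the products staying together as one complex. The barrier rests on a single initial conformer. Electronic energies include no zero-point energy, while a hydrogen moves in this step.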